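The problem as set: `C=[C:7]([CH:8]=O)[CH3:5]>>C=[C:7]=[CH2:5].O=[CH2:8]`, in which `C=C(C)C=O` gives `C=C=C` and `C=O`. How high is the barrier above the reactant, and where between the two sides does the transition state stand? The convention for the answer comes next. The RGD1 data set gives the saddle point and the energies: electronic energies at B3LYP-D3/TZVP in the gas phase, each side as the set optimised it, each molecule on its own. Ours, on the set's geometries, are the bond orders (Wiberg, IAO basis) and the IAO charges, at B3LYP-D3(BJ)/def2-SVP. The set assigned the saddle point to this reaction with a trained classifier, and it reports no path followed from it at a DFT level.

The drawn structures fix the bookkeeping. H5 sits on the methyl carbon C5 in the reactant and on the formyl carbon C8 in the product. C5-H5 breaks, C8-H5 forms and C7-C8 breaks. C5-C7, drawn single in the reactant, rises to a double bond. The reacting atoms C5, H5, C8 and C7 close a ring of four atoms at the transition state.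

From the structures alone, the forecaster reasoned that a four-centre elimination should be costly, since the hydrogen would have to bridge two carbons kept apart by the central one. It reasoned that the departing formyl carbon could pick up an allylic hydrogen, and that this should ease the cost somewhat. For the geometry, the forecaster pictured the hydrogen between the two carbons with both distances stretched. The forecaster expected the forming contact to be the slightly longer one.

For the height, the calculation gives a 94.3 kcal/mol barrier above the reactant. On that figure, the blind forecast of 87.0 kcal/mol for the barrier came out 7.3 kcal/mol too low. The balance of the two sides is a reaction energy that comes to 44.9 kcal/mol. The back reaction faces a 49.4 kcal/mol reverse barrier above the separate products.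

How far has each bond come at the saddle point? The optimised structure has 1.22 Å for C8-H5 and 1.81 Å for C5-H5 and 1.65 Å for C7-C8 at the transition state. The forecast of 1.50 Å for C8-H5 came out 0.28 Å too long. For the breaking bond to hydrogen, the forecast of 1.45 Å for C5-H5 came out 0.36 Å too short. In terms of bond order, C8-H5 has made 75% of its change in bond order, and C5-H5 has made 81% of its change in bond order. The carbon-carbon cleavage stands apart: C7-C8 has made 27% of its change in bond order. On average the three forming and breaking bonds stand at 61% of their change in bond order. As to position, the saddle point is late.

The answer: a barrier of 94.3 kcal/mol above the reactant at B3LYP-D3/TZVP; a late transition state.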